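A: What does it cost to put the allyl group of the allyl bromide onto the methyl-bearing ring nitrogen of the substrate?

B: Draw the step.

A: As drawn, it is `O=C1N(CC[N:6](C)C1)Cc1nsc(c1)Nc1nc(cn2c(-c3c[nH]nc3)cnc21)C.[Br:1][CH2:5]C=C>>C=C[CH2:5][N@+:6]1(C)CCN(Cc2cc(Nc3nc(C)cn4c(-c5cn[nH]c5)cnc34)sn2)C(=O)C1.[Br-:1]`.

B: And its class?

A: The drawing shows an SN2 attack on an alkyl halide by a tertiary amine.

B: Which bonds change?

A: N6-C5 forms and C5-Br1 breaks, one of each.

B: What sits around those atoms?

A: The substrate has a six-membered ring with two nitrogens and one carbonyl group. The ring nitrogen next to the carbonyl carbon bears a methylene link to a five-membered ring of sulfur, nitrogen and three carbons. N6 is the other ring nitrogen. It carries a methyl group and two ring methylene carbons, and one of those is joined to the carbonyl carbon. C5 is a methylene carbon bearing the bromine and the vinyl group. In the product, N6 has four bonds to carbon and a positive formal charge, and the bromine is bromide.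

B: What are the two distances in each picture?

A: The allyl bromide has C5-Br1 measuring 1.96 Å at the reactant end of the path. The saddle point shows N6-C5 of length 1.98 Å and C5-Br1 at 2.60 Å in the transition state. Next comes N6-C5 measuring 1.53 Å at the product end of the path.

B: How much bond is there at the saddle point?

A: Here, GFN2-xTB gave both the charges and the Wiberg bond orders. The computation finds N6-C5 with a bond order of 0.35 in the transition state and C5-Br1 with a bond order of 0.43.

B: Which partner gives electrons?

A: The substrate has given up charge at the transition state, and the allyl bromide has taken up charge at the transition state.

B: Now the price we began with. How high is it?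

A: For the energy, gas-phase electronic energy is meant, counted from the isolated molecules, if nothing else is said. The energies and structures stem from the neural network potential OrbMol v2. The step has a barrier that comes to 18.6 kcal/mol. A single starting conformer stands behind the barrier. The potential was built to copy ωB97M-V in def2-TZVPD.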